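I start where the forecaster stood. The forecaster could see the structures and the bonds that change. It could see no number of the calculation. So I read the drawing with the same eyes.

Here is the reaction as drawn: `COC(=O)C[C:8]#[N+:1][S-:9].c1csc([CH:4]=[CH2:3])c1>>COC(=O)C[C:8]1=[N:1][S:9][CH2:3][C@H:4]1c1cccs1`.

As drawn, from left to right, this step is a 1,3-dipolar cycloaddition of a nitrile sulfide to an alkene.

Partner A is `COC(=O)C[C:8]#[N+:1][S-:9]`, which bears N1, C8 and S9, and partner B is `[CH2:3]=[CH:4]c1cccs1`, which bears C3 and C4.

N1 sits between C8 and S9 in a linear chain. N1 carries the formal positive charge and S9 the formal negative one. C8 also carries a methylene linked to the ester group. C4 carries the thiophene ring, and C3 is the terminal methylene of the vinyl group. Two bonds must form: C8-C4 and S9-C3. The product holds a five-membered ring with nitrogen and sulfur in it.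

Now the forecast, step by step. The forecaster judged partner A an unstable, high-energy dipole. It reasoned that the orbital gap to an alkene should be small. It also reasoned that the thiophene ring should raise the donor character of the vinyl group, and that this should bring the barrier down further. From these two thoughts the forecaster inferred a figure for the barrier.

Next, the lengths. The forecaster argued that C8-C4 should have the better-matched orbital coefficients and the shorter final bond, though it was probably mistaken about the match, since the dipole's HOMO is largest on S9 and the vinyl group's larger coefficients should lie on C3. It reasoned that S9-C3 should stay long and soft. It guessed one distance for each new bond.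

Last, the look of the saddle point. The forecaster expected a strongly exothermic step. It concluded that the transition state should resemble the reactants, and that it should therefore be early.

Now I turn to the calculation. The saddle point is real, with a single imaginary frequency of 379i cm-1. The path has a single stage.

I begin with the carbon end. The optimised structure has a C8-C4 distance of 2.25 Å at the transition state. The forecast of 2.25 Å for C8-C4 was exactly right, which counts as a hit.

Now the sulfur end. The same structure has an S9-C3 distance of 2.62 Å. The forecast of 2.55 Å for S9-C3 was 0.07 Å too short, which counts as a hit.

For scale, I look at the closed ring, which has a C8-C4 distance of 1.54 Å at the product end of the path and an S9-C3 distance of 1.85 Å.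

How far have the two bonds come? Bond orders are Wiberg bond orders in the IAO basis and charges are IAO charges, at B3LYP-D3(BJ)/def2-SVP. The saddle point shows C8-C4 with a bond order of 0.28 at the transition state and S9-C3 with a bond order of 0.32. On average the two forming bonds stand at 31% of their change in bond order. The blind forecast that the transition state would be early holds: the transition state is early.

I commit to that and look at the motion. C8-C4 makes up 73% of the stretching of the two forming bonds in the imaginary mode. The structure as a whole has a synchronicity of 0.94 at the transition state.

What moves between the partners? Partner A has given up 0.06 e of charge at the transition state, and partner B has taken up 0.06 e of charge at the transition state. On the orbital side, the gap from the HOMO of partner A to the LUMO of partner B at B3LYP-D3(BJ)/def2-SVP, 4.6 eV, is smaller than the gap from the HOMO of partner B to the LUMO of partner A at B3LYP-D3(BJ)/def2-SVP, 5.4 eV.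

Now the energies. What follows is electronic energy at ωB97M-V/def2-TZVP on geometries from B3LYP-D3(BJ)/def2-SVP in the gas phase wherever nothing else is named, with each barrier counted from the separated molecules.

I take the cost of reaching the saddle point. Here the electronic distortion energy of partner B at B3LYP-D3(BJ)/def2-SVP in the gas phase, 5.6 kcal/mol, is smaller than that of partner A, 16.4 kcal/mol. Against that stands an electronic interaction energy of -22.3 kcal/mol between the two distorted partners at the transition state at B3LYP-D3(BJ)/def2-SVP in the gas phase.

Then the whole step. The calculation arrives at a -52.8 kcal/mol reaction energy in electronic energy between the separate, relaxed molecules of the two sides at ωB97M-V/def2-TZVP//B3LYP-D3(BJ)/def2-SVP in the gas phase.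

One question remains: how high is the climb? The barrier in electronic energy above the separated molecules in the gas phase, always with the saddle point and the minima on both sides as optimised at B3LYP-D3(BJ)/def2-SVP, comes to 3.1 kcal/mol at B3LYP-D3(BJ)/def2-TZVP, 3.9 kcal/mol at M06-2X/6-311+G(d,p), 6.2 kcal/mol at M06-2X/def2-TZVP and 4.4 kcal/mol at ωB97M-V/def2-TZVP. The blind forecast of 11.0 kcal/mol for the barrier in electronic energy above the separated molecules at ωB97M-V/def2-TZVP//B3LYP-D3(BJ)/def2-SVP in the gas phase was 6.6 kcal/mol too high.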